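Which bonds have to be made and broken in `C[SiH:2](C)[CH2:8][C:5](c1cc(F)cc(F)c1)=[O:3]>>C[SiH:2](C)[O:3][C:5](c1cc(F)cc(F)c1)=[CH2:8]`, and what is the barrier of this step? The step drawn here, read from left to right, is a 1,3-shift of a silyl group from carbon to oxygen. Si2-O3 has to form and Si2-C8 has to break, while C8-C5 rises to a double bond and C5-O3 drops to a single bond.

The reactant is a neutral, open-chain ketone with no formal charges. Its carbonyl carbon C5 carries three substituents: O3, joined by a double bond; C8; and a six-membered aromatic ring. That ring bears two fluorine atoms, each meta to the ring carbon joined to C5. C8 is a methylene carbon: besides its two hydrogens it bears C5 and Si2. Si2 carries two methyl groups and one hydrogen in addition to C8. O3 is terminal, bonded to C5 alone and carrying no hydrogen. The four reacting atoms thus form the chain Si2, C8, C5, O3, with silicon at one end and oxygen at the other, and the drawn reactant has no bond between those two ends. The two methyl groups, the hydrogen on silicon and the fluorinated ring each stay on the atom that bears them. The hydrogens on C8 stay there as well. The product is a silyl enol ether: Si2 now bears O3 in place of C8, O3 bridges Si2 and C5, and C8 is a terminal methylene end, doubly bonded to C5, which still carries the aromatic ring.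

Counted from the reactant at its lowest located minimum: electronic energies, gas phase, geometries from B3LYP-D3(BJ)/def2-SVP throughout. This step's barrier reads 33.1 kcal/mol at B3LYP-D3(BJ)/def2-SVP and 31.7 kcal/mol at B3LYP-D3(BJ)/def2-TZVP, a move by -1.4 kcal/mol. Among the 83 steps of its class computed alike the median move is -1.6 kcal/mol; between -2.1 kcal/mol and -1.2 kcal/mol lie eight of ten: this step lies inside that span. A next step of this class computed alike: its barrier at B3LYP-D3(BJ)/def2-SVP plus the class's median, give or take 0.5 kcal/mol, is what to expect at B3LYP-D3(BJ)/def2-TZVP: it held in eight of ten or more of these steps. This step's own sum, 31.5 kcal/mol, misses its barrier at B3LYP-D3(BJ)/def2-TZVP by 0.2 kcal/mol: within the allowance; without the median added the miss is 1.4 kcal/mol; this step is itself among the 83 steps counted.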